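Start with what hangs on the ring and what stands beside the sulfur: `CO[C:8]1=[C:1](c2ncco2)[CH2:9][S:3](=O)(=O)[CH2:2]1>>CO[C:8]([C:1](c1ncco1)=[CH2:9])=[CH2:2].O=[S:3]=O`. The step drawn here, read from left to right, is a cheletropic loss of sulfur dioxide from a 3-sulfolene to a diene.

The ring of the starting material has five atoms: one sulfur, S3, and four carbons, C8, C1, C9 and C2. S3 is a sulfone sulfur, with two oxygens double-bonded to it, and its two ring neighbours are the methylene carbons C9 and C2. Each of these two carbons carries two hydrogens and no other group. The one carbon-carbon double bond of the ring is C8-C1, and S3 is bonded to neither of its carbons. C9 is attached to C1, and C2 is attached to C8.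

C8 carries a methoxy group, joined through its oxygen. C1 carries an oxazole ring, joined through the oxazole carbon that lies between the ring nitrogen and the ring oxygen. Neither alkene carbon has a hydrogen. Each has two ring neighbours and one substituent.

Two bonds break, C9-S3 and C2-S3. S3 keeps both of its oxygens and comes away as sulfur dioxide, `O=S=O`. The bonds between sulfur and oxygen are absent from the list of changes, and so are the bonds inside the methoxy group and the oxazole ring. In the carbon framework, C9-C1 rises to a double bond, C8-C2 rises to a double bond, and C1-C8 drops to a single bond.

What is new in the organic product, `[CH2:2]=[C:8](OC)[C:1](=[CH2:9])c1ncco1`, is an open chain with two carbon-carbon double bonds and a methylene end at C2 and at C9. The methoxy group stays on C8 and the oxazole ring stays on C1.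

B3LYP-D3(BJ)/def2-SVP for energies, geometries and harmonic frequencies alike, an ideal gas at 298.15 K and 1 atm; in this class one molecule passes through the saddle point, and barriers count from the reactant at its lowest located minimum. The Gibbs free energy of activation is the electronic barrier plus the changes in zero-point energy and thermal enthalpy, plus the entropy term, which is minus the temperature times the change in entropy. In electronic energy 20.6 kcal/mol, in free energy 17.6 kcal/mol: this reaction's correction comes to -3.0 kcal/mol. The entropy term alone comes to -1.3 kcal/mol: a single molecule keeps its translation and nearly all its rotation on the way to the saddle point. 488 reactions counted for the class: a median correction of -2.6 kcal/mol, four in five between -3.3 kcal/mol and -1.8 kcal/mol; here it lies inside that range. What to try on a further reaction of the class: take off 2.6 kcal/mol, allow a margin of 0.8 kcal/mol; at least four cases in five stayed inside that. Here: 18.0 kcal/mol with the median correction, 17.6 kcal/mol by the calculation: 0.4 kcal/mol apart, inside the margin.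

How often such an estimate holds was counted on some computed cases of the class; for further cases it may hold less often.

With the geometries unchanged, a better level, ωB97M-V/def2-TZVP, gives this step an electronic barrier of 33.5 kcal/mol.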